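`CC[C:3]#[N+:1][O-:9].COC(=O)[C:4]#[C:5]C(F)(F)F`

The ring to keep an eye on is made of C3, N1, O9, C5 and C4, five atoms that carry their labels in the reaction as drawn: `CC[C:3]#[N+:1][O-:9].COC(=O)[C:4]#[C:5]C(F)(F)F>>CC[c:3]1[n:1][o:9][c:5](C(F)(F)F)[c:4]1C(=O)OC`. The step drawn here, read from left to right, is a 1,3-dipolar cycloaddition of a nitrile oxide to an alkyne. The left side holds two separate molecules. `CC[C:3]#[N+:1][O-:9]` is the nitrile oxide, a short chain in which an ethyl group sits on C3, C3 is triple-bonded to N1, N1 carries the positive formal charge and O9 the negative one. `COC(=O)[C:4]#[C:5]C(F)(F)F` is the alkyne, with C4 and C5 as its two triple-bonded carbons; a methyl ester group sits on C4 and a trifluoromethyl group on C5. The alkyne's two ends carry different groups, and the drawing pairs them in one definite way with the ends of the nitrile oxide. The right side holds a single molecule, `CC[c:3]1[n:1][o:9][c:5](C(F)(F)F)[c:4]1C(=O)OC`, an isoxazole with no formal charges left on it. Two bonds are new there. C3-C4 forms between the nitrile oxide's carbon and the alkyne carbon bearing the ester. O9-C5 forms between the nitrile oxide's oxygen and the alkyne carbon bearing the trifluoromethyl group. No bond is gone outright from the drawing. C3-N1 is a triple bond on the left and a double bond in the ring on the right, and C4-C5 makes the same change from triple to double.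

The class is one in which two molecules become one; both reaction energies are differences between the separate, relaxed molecules of the two sides, product side less reactant side; the level is B3LYP-D3(BJ)/def2-SVP in the gas phase, for geometries and harmonic frequencies too. This step has an electronic reaction energy of -88.1 kcal/mol; with zero-point energy it stands at -83.8 kcal/mol: a correction of +4.3 kcal/mol. The correction is a change in zero-point energy, the energy that every vibration keeps even at absolute zero: where two molecules join, part of their translation and rotation turns into new vibrations, which add to the product side's zero-point energy. Leaving the class aside and counting all 22,029 computed steps in which two molecules become one, none larger than 28 non-hydrogen atoms, +4.5 kcal/mol is the median correction, and from +3.4 kcal/mol to +5.6 kcal/mol lie four in five; a step of an unknown class can go by this: add 4.5 kcal/mol to its electronic reaction energy, give or take 1.1 kcal/mol. That count is mostly of cycloadditions, though, and a whole class of any kind can lie outside its margin. In this one class 231 steps are counted: median correction +4.7 kcal/mol, four fifths of them between +3.9 kcal/mol and +5.1 kcal/mol; this step lies inside that range. The reaction energy with zero-point energy of a further step of this class is estimated by its electronic reaction energy plus 4.7 kcal/mol, the margin being 0.8 kcal/mol, that range's farthest reach from its median; it is the correction's spread that the margin measures: how accurate the reaction energy is at this level is another matter. For this step the coarser estimate is -83.6 kcal/mol, the computed value -83.8 kcal/mol: 0.2 kcal/mol away, inside the coarser rule's margin of 1.1 kcal/mol. The class's rule on this step: -88.1 kcal/mol plus 4.7 kcal/mol gives -83.4 kcal/mol, 0.4 kcal/mol from the computed -83.8 kcal/mol, inside the class's margin of 0.8 kcal/mol; on this step the rule by the count of molecules is the closer of the two.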